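`C[CH2:5][OH:9].FC(F)(F)[C:3](C1OCCO1)=[O:1]>>C[CH:5]=[O:9].FC(F)(F)[C@H:3](C1OCCO1)[OH:1]`

`C[CH2:5][OH:9].FC(F)(F)[C:3](c1ccco1)=[O:1]>>C[CH:5]=[O:9].FC(F)(F)[C@H:3](c1ccco1)[OH:1]`

Read from left to right, both reactions drawn here are of one class: each is an uncatalysed transfer of two hydrogens from an alcohol to a carbonyl group.

The single change between the two: the group on C3. The 1,3-dioxolan-2-yl member has a 1,3-dioxolan-2-yl group there, the 2-furyl member a 2-furyl group. Note for later, the rings: the first is a saturated five-membered ring with two oxygens, attached through the carbon between them; the second is a five-membered ring with one oxygen and two double bonds, attached through a carbon next to that oxygen. Either way, the group is bonded straight to a reacting atom: C3 is the carbon that picks up a new bond to hydrogen.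

The rest is common to both members. Ethanol is one partner, with H5 on C5 and H9 on O9. The other is a trifluoromethyl ketone: C3 is the carbonyl carbon, double-bonded to O1, and it carries the trifluoromethyl group beside the varied group. Bonds: H5-C3 and H9-O1 form, H5-C5 and O9-H9 break. C5-O9 rises to a double bond; C3-O1 drops to a single bond. Products: acetaldehyde from ethanol, and from the ketone a secondary alcohol with H5, a hydroxyl made of O1 and H9, the trifluoromethyl group and the varied group on C3.

Gaps of 1.0 kcal/mol or less are left uncalled; for either member a barrier is the height above the separated molecules; the numbers compared are electronic energies at B3LYP-D3(BJ)/def2-SVP; no structure is optimised anew in the solvent model: the geometries are the gas-phase ones.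

In the gas phase the barrier is 10.0 kcal/mol for the 1,3-dioxolan-2-yl member and 18.2 kcal/mol for the 2-furyl member; between the two lies a gap of 8.2 kcal/mol, the 1,3-dioxolan-2-yl member being the lower.

The 1,3-dioxolan-2-yl member comes to a barrier of 11.4 kcal/mol in a conductor-like polarizable continuum model of toluene, the 2-furyl member to one of 19.7 kcal/mol: the 1,3-dioxolan-2-yl member has the lower barrier, by 8.3 kcal/mol.

Set against the gas phase, the conductor-like model of toluene moves the 1,3-dioxolan-2-yl member's barrier by +1.4 kcal/mol and the 2-furyl member's by +1.5 kcal/mol; taken as the 2-furyl member's barrier less the 1,3-dioxolan-2-yl member's, the gap is +8.2 kcal/mol in the gas phase and +8.3 kcal/mol in the conductor-like model of toluene, a move of 0.1 kcal/mol.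

Over 250 counted pairs, made of 226 reactions of this class, the same change of medium moves a barrier by 1.4 kcal/mol in the median and a pair's gap by 0.2 kcal/mol, sizes without sign; eight of ten gaps move by 0.5 kcal/mol or less; 136 of the pairs have a gap that is called in the gas phase: in the conductor-like model of toluene the order is kept in 121 of these, turned round in none and too close to call in 15; this pair is one of those counted.

Where a further pair of the class comes in, take the gap in the gas phase as the estimate of the gap in the conductor-like model of toluene, usually to within 0.5 kcal/mol; the barriers themselves move at least twice as far: 1.4 kcal/mol in the median against 0.2 kcal/mol; these numbers are on the change of medium alone, not on how true the continuum model is.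

This pair's own move of the gap, 0.1 kcal/mol, lies within the 0.5 kcal/mol that covers eight cases of ten; the pair's order holds: the 1,3-dioxolan-2-yl member has the lower barrier in the gas phase and in the conductor-like model of toluene.

How often such an estimate holds was counted on some computed cases of the class; for further cases it may hold less often.

With the geometries unchanged, a better level, ωB97M-V/def2-TZVP, gives gas-phase barriers of 20.1 kcal/mol for the 1,3-dioxolan-2-yl member and 26.4 kcal/mol for the 2-furyl member.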